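Groups at the reacting atoms, straight from the drawing. In `C/[CH:3]=[N+:5](/C)[O-:2]`, C3 carries a methyl group and a hydrogen, N5 carries a methyl group, and O2 is bonded to N5 alone. In `Fc1ccc([C:9](c2ccccc2)=[S:7])cc1`, C9 carries a phenyl ring and a para-fluorophenyl ring, and S7 is bonded to C9 alone. The product as drawn is `C[C@@H:3]1[N:5](C)[O:2][C@@:9](c2ccccc2)(c2ccc(F)cc2)[S:7]1`.

The step drawn here, read from left to right, is a 1,3-dipolar cycloaddition of a nitrone to a thiocarbonyl group. The other way round in which these two partners could join is not computed here, so this calculation says nothing on which way round is preferred.

Note to self on the left side: two separate molecules. The nitrone has C3-N5 drawn as a double bond, with a formal plus on N5 and a formal minus on O2. The thiocarbonyl partner has S7-C9 drawn as a double bond and carries no formal charges. The right side is one molecule, also free of formal charges. It contains a saturated five-membered ring made of one nitrogen, one oxygen, one sulfur and two carbons.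

Two bonds are new. C3-S7 forms, joining the carbon end of the nitrone to the sulfur. O2-C9 forms, joining the oxygen end of the nitrone to the thiocarbonyl carbon. C3-N5 drops to a single bond, and S7-C9 drops to a single bond. Ring order for later reference: C3, N5, O2, C9, S7, then back to C3.

In the product, C3 bears hydrogen, methyl, N5 and S7. C9 bears O2, S7, the phenyl ring and the para-fluorophenyl ring. Each of these two carbons is a stereocentre, drawn with a defined configuration.

The comparison is of electronic energies in the gas phase; reaction energies are differences between the separate, relaxed molecules of the two sides; the geometries come from B3LYP-D3(BJ)/def2-SVP and stay the same at both levels. This step's reaction energy reads -9.0 kcal/mol at B3LYP/def2-SVP and -20.1 kcal/mol at B3LYP-D3(BJ)/def2-SVP, a shift of -11.1 kcal/mol. Over 40 counted steps of this class, shifts run from -9.8 kcal/mol to -6.5 kcal/mol in eight cases of ten, with a median of -7.9 kcal/mol; not among those counted, this step lies under that span. As to a further step of the class, the estimate of the reaction energy at B3LYP-D3(BJ)/def2-SVP is the value at B3LYP/def2-SVP less 7.9 kcal/mol, usually to within 1.9 kcal/mol, that span's farthest reach from its median; the margin tells how well the one level can stand in for the other in this class, not how accurate either is. On this step: -9.0 kcal/mol less 7.9 kcal/mol gives -16.9 kcal/mol; the value computed at B3LYP-D3(BJ)/def2-SVP is -20.1 kcal/mol, a gap of 3.2 kcal/mol, outside the margin.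

How often such an estimate holds was counted on some computed cases of the class; for further cases it may hold less often.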